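Start with the groups on the reacting atoms in this step: `C=C[N:6]=[N+:8]=[N-:4].c1cc(C[C:5]#[CH:7])co1>>C=C[n:6]1[n:8][n:4][c:5](Cc2ccoc2)[cH:7]1`. What do you see on the left? In the azide, N6 carries a vinyl group, N8 in the middle has a formal positive charge, and N4 at the end of the chain has a formal negative charge. In the other molecule, C7 carries one hydrogen and C5 carries a methylene group, which links it to a furan ring. Which atoms meet? N6 bonds to C7, and N4 bonds to C5, so two bonds form. Walk round the product and you pass N6, N8, N4, C5 and C7, so a ring of five atoms closes. The vinyl group stays on N6, and the methylene group stays on C5.

The step drawn here, read from left to right, is a 1,3-dipolar cycloaddition of an azide to an alkyne.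

The saddle point and the minima on both sides were optimised at B3LYP-D3(BJ)/def2-SVP in the gas phase, and every other level you meet today is a single point on those geometries. The drawing gives you atoms and bonds, and it leaves the energies open. How high is the barrier at the geometry's own level? How far does that number differ from one level to another? And what is the reaction energy at each?

Here is the convention for today: energies are given in electronic energy at B3LYP-D3(BJ)/def2-SVP in the gas phase and a barrier is counted from the separated molecules, unless something else is named. For the geometry's own level, the calculation gives a barrier of 14.0 kcal/mol at B3LYP-D3(BJ)/def2-SVP in the gas phase, in electronic energy, above the separated molecules. What about the single points? The first of them brings a barrier of 17.7 kcal/mol at B3LYP/6-31G(d)//B3LYP-D3(BJ)/def2-SVP in the gas phase, in electronic energy, above the separated molecules. The second shows a barrier of 18.7 kcal/mol at B3LYP/def2-SVP//B3LYP-D3(BJ)/def2-SVP in the gas phase, in electronic energy, above the separated molecules. Third in line, you find a barrier of 17.6 kcal/mol at B3LYP-D3(BJ)/def2-TZVP//B3LYP-D3(BJ)/def2-SVP in the gas phase, in electronic energy, above the separated molecules. The fourth has a barrier of 13.9 kcal/mol at PBE0-D3(BJ)/def2-SVP//B3LYP-D3(BJ)/def2-SVP in the gas phase, in electronic energy, above the separated molecules. The final single point yields a barrier of 20.4 kcal/mol at ωB97M-V/def2-TZVP//B3LYP-D3(BJ)/def2-SVP in the gas phase, in electronic energy, above the separated molecules.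

Now turn to the two ends of the path. Where does `C=Cn1cc(Cc2ccoc2)nn1` lie against the two reactants? The geometry's own level returns a -73.8 kcal/mol reaction energy at B3LYP-D3(BJ)/def2-SVP in the gas phase, in electronic energy, between the separate, relaxed molecules of the two sides. Take the single points in the same sequence, and you begin with a -70.2 kcal/mol reaction energy at B3LYP/6-31G(d)//B3LYP-D3(BJ)/def2-SVP in the gas phase, in electronic energy, between the separate, relaxed molecules of the two sides. Next comes a -68.1 kcal/mol reaction energy at B3LYP/def2-SVP//B3LYP-D3(BJ)/def2-SVP in the gas phase, in electronic energy, between the separate, relaxed molecules of the two sides. After that you read a -66.6 kcal/mol reaction energy at B3LYP-D3(BJ)/def2-TZVP//B3LYP-D3(BJ)/def2-SVP in the gas phase, in electronic energy, between the separate, relaxed molecules of the two sides. The fourth entry is a -83.0 kcal/mol reaction energy at PBE0-D3(BJ)/def2-SVP//B3LYP-D3(BJ)/def2-SVP in the gas phase, in electronic energy, between the separate, relaxed molecules of the two sides. The series closes with a -74.0 kcal/mol reaction energy at ωB97M-V/def2-TZVP//B3LYP-D3(BJ)/def2-SVP in the gas phase, in electronic energy, between the separate, relaxed molecules of the two sides.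

Back to the barrier, then, and to the distance between each level and the geometry's own. How large is each shift? Begin with the first single point: with B3LYP-D3(BJ)/def2-SVP as the reference, B3LYP/6-31G(d)//B3LYP-D3(BJ)/def2-SVP gives a barrier, counted from the separated molecules, that is 3.7 kcal/mol higher, in electronic energy in the gas phase. For the second, with B3LYP-D3(BJ)/def2-SVP as the reference, B3LYP/def2-SVP//B3LYP-D3(BJ)/def2-SVP gives a barrier, counted from the separated molecules, that is 4.7 kcal/mol higher, in electronic energy in the gas phase. Now the third: with B3LYP-D3(BJ)/def2-SVP as the reference, B3LYP-D3(BJ)/def2-TZVP//B3LYP-D3(BJ)/def2-SVP gives a barrier, counted from the separated molecules, that is 3.6 kcal/mol higher, in electronic energy in the gas phase. Look at the fourth: with B3LYP-D3(BJ)/def2-SVP as the reference, PBE0-D3(BJ)/def2-SVP//B3LYP-D3(BJ)/def2-SVP moves the barrier, counted from the separated molecules, by no more than 0.1 kcal/mol, in electronic energy in the gas phase: the two values count as about the same. And for the final one, with B3LYP-D3(BJ)/def2-SVP as the reference, ωB97M-V/def2-TZVP//B3LYP-D3(BJ)/def2-SVP gives a barrier, counted from the separated molecules, that is 6.4 kcal/mol higher, in electronic energy in the gas phase.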